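Notes on one step, drawn with its labels: `CC(N)[CH:8]([C-:4]=[NH2+:2])[O:9]C>>CC(N)/[CH:8]=[C:4](/[O:9]C)[NH2:2]`.

On seeing these structures the forecaster thought of a migration, a methoxy group moving between two neighbouring carbons.

What the drawing gives straight off: C8 carries O9 with its methyl group, and also the side chain bearing the amine. C4 is bonded to C8 and to N2, with a formal negative charge on C4 and a formal positive charge on N2. In the product O9 sits on C4 beside N2, and no formal charges remain. So C4-O9 forms and C8-O9 breaks, while C4-N2 drops to a single bond and C4-C8 rises to a double bond.

The forecaster reasoned that the paired charges were just a way of drawing a carbene at C4. It reasoned that the amino lone pair would fill the empty orbital of that carbene. Such a carbene should relieve itself by pulling a group across from the adjacent saturated carbon. The forecaster pictured O9 walking from C8 to C4 through a three-membered bridge, partly bound to both carbons. It thought oxygen a good migrating group, because its lone pairs could engage the carbene centre during the bridging.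

The forecaster argued that the amino group would make the carbene comfortable and raise the barrier above that of a bare alkyl carbene. It expected a large driving force as well, since a charged or carbene reactant would become a neutral conjugated alkene. The forecaster concluded that the barrier should stand well clear of the almost free shifts of unstabilized carbenes.

For the saddle point the forecaster expected the breaking C8-O9 to be clearly stretched. It expected the forming C4-O9 to be somewhat longer, since the oxygen should still lie closer to its origin. A strongly favourable step should not have a late transition state, and the bridged shape should be genuinely intermediate. The forecaster judged that the transition state would be central.

Time for energies, with the convention noted once: energies are given in electronic energy at ωB97M-V/def2-TZVP//B3LYP-D3(BJ)/def2-SVP in the gas phase, unless something else is named, and a barrier is counted from the minimum at the reactant end of the path. As for the profile, the path has a single stage. How high is the climb from `COC([C-]=[NH2+])C(C)N` to `CO/C(N)=C/C(C)N`? The calculation gives the step a 55.9 kcal/mol barrier in electronic energy above the minimum at the reactant end of the path at ωB97M-V/def2-TZVP//B3LYP-D3(BJ)/def2-SVP in the gas phase. The blind forecast of 26.0 kcal/mol for the barrier in electronic energy above the minimum at the reactant end of the path at ωB97M-V/def2-TZVP//B3LYP-D3(BJ)/def2-SVP in the gas phase came out 29.9 kcal/mol too low. For the step as a whole, the computed path arrives at a reaction energy in electronic energy between the minima at the two ends of the path at ωB97M-V/def2-TZVP//B3LYP-D3(BJ)/def2-SVP in the gas phase that comes to -31.0 kcal/mol.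

Now the geometry, starting from the bond that has to break. The reactant has C8-O9 measuring 1.44 Å at the reactant end of the path. The optimised saddle point has C8-O9 measuring 1.90 Å at the transition state. The forecast of 1.85 Å for C8-O9 came out 0.05 Å too short, which counts as a hit.

Then the bond that has to form. The same structure holds C4-O9 measuring 1.83 Å. For this bond, the forecast of 2.05 Å for C4-O9 came out 0.22 Å too long. Set side by side, C8-O9 at the transition state, 1.90 Å, is longer than C4-O9, 1.83 Å. The far end of the path has C4-O9 measuring 1.36 Å at the product end of the path.

Next come the electronic measures, with their convention noted once as well: the bond orders are of Wiberg's kind, in the IAO basis and the charges are IAO charges, at B3LYP-D3(BJ)/def2-SVP. The two bonds to O9 carry a bond order of 0.48 for C4-O9 at the transition state and a bond order of 0.47 for C8-O9. The pair around C4 shows a bond order of 1.36 for C4-N2 and a bond order of 1.33 for C4-C8.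

On to the three atoms of the bridge. The reactant has C4 with a charge of -0.19 e at the reactant end of the path, O9 with a charge of -0.42 e and C8 with a charge of 0.07 e. The saddle point has C4 with a charge of -0.10 e at the transition state, O9 with a charge of -0.41 e and C8 with a charge of 0.09 e.

How far have the bonds come at the top of the climb? C4-O9 stands at 43% of its change in bond order, and C8-O9 stands at 53% of its change in bond order. The two forming and breaking bonds have made 48% of their change in bond order on average, with a synchronicity of 0.90 at the transition state. On the position of the saddle point along the path, the blind forecast that the transition state would be central holds: the saddle point is central.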